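Two molecules stand on the left of the arrow. In `FC(F)[CH2:9][OH:8]`, C9 carries O8, a difluoromethyl group and two hydrogens, one of them H9, and O8 carries H8. In `C/[CH:1]=[N:7]/c1ccc(Cl)cc1`, C1 carries a methyl group and one hydrogen and is double-bonded to N7, and N7 carries a chlorophenyl group.

Drawn in full, the step is `FC(F)[CH2:9][OH:8].C/[CH:1]=[N:7]/c1ccc(Cl)cc1>>FC(F)[CH:9]=[O:8].C[CH2:1][NH:7]c1ccc(Cl)cc1`. H9 goes from C9 to C1, and H8 goes from O8 to N7. Thus H9-C9 and O8-H8 break, while H9-C1 and H8-N7 form. C9-O8 rises to a double bond and C1-N7 drops to a single bond. The step drawn here, read from left to right, is an uncatalysed transfer of two hydrogens from an alcohol to an imine.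

How high does the saddle point of this step stand above the two separated molecules, and how far does that number differ from one level to another? What separates the two sides of the step once the molecules are apart? The level is B3LYP-D3(BJ)/def2-SVP in the gas phase, the energies are given in electronic energy and a barrier is counted from the separated molecules, unless something else is named. The saddle point and the minima on both sides were optimised at this level, and each further level is a single point on those geometries.

What does another basis set on the same functional do to the barrier? Set against B3LYP-D3(BJ)/def2-SVP, B3LYP-D3(BJ)/6-31G(d)//B3LYP-D3(BJ)/def2-SVP raises the barrier, counted from the separated molecules, by 2.1 kcal/mol; both barriers are in electronic energy in the gas phase.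

What happens with a second functional on the original basis set? Set against B3LYP-D3(BJ)/def2-SVP, PBE0-D3(BJ)/def2-SVP//B3LYP-D3(BJ)/def2-SVP moves the barrier, counted from the separated molecules, by 0.6 kcal/mol: the two values count as about the same; both barriers are in electronic energy in the gas phase.

And with that second functional on another basis set? Set against B3LYP-D3(BJ)/def2-SVP, PBE0-D3(BJ)/def2-TZVP//B3LYP-D3(BJ)/def2-SVP raises the barrier, counted from the separated molecules, by 5.0 kcal/mol; both barriers are in electronic energy in the gas phase.

Two levels remain, each with a functional and a basis set of its own. Set against B3LYP-D3(BJ)/def2-SVP, M06-2X/6-311+G(d,p)//B3LYP-D3(BJ)/def2-SVP raises the barrier, counted from the separated molecules, by 12.0 kcal/mol; both barriers are in electronic energy in the gas phase. Set against B3LYP-D3(BJ)/def2-SVP, ωB97X-D/6-311+G(d,p)//B3LYP-D3(BJ)/def2-SVP raises the barrier, counted from the separated molecules, by 9.4 kcal/mol; both barriers are in electronic energy in the gas phase.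

With the shifts settled, what are the barriers themselves? The sequence opens with a barrier that comes to 16.9 kcal/mol above the separated molecules, in electronic energy at B3LYP-D3(BJ)/def2-SVP in the gas phase. Next stands a barrier that comes to 19.0 kcal/mol above the separated molecules, in electronic energy at B3LYP-D3(BJ)/6-31G(d)//B3LYP-D3(BJ)/def2-SVP in the gas phase. Then comes a barrier that comes to 16.3 kcal/mol above the separated molecules, in electronic energy at PBE0-D3(BJ)/def2-SVP//B3LYP-D3(BJ)/def2-SVP in the gas phase. After it stands a barrier that comes to 21.9 kcal/mol above the separated molecules, in electronic energy at PBE0-D3(BJ)/def2-TZVP//B3LYP-D3(BJ)/def2-SVP in the gas phase. The sequence goes on with a barrier that comes to 28.9 kcal/mol above the separated molecules, in electronic energy at M06-2X/6-311+G(d,p)//B3LYP-D3(BJ)/def2-SVP in the gas phase. It ends with a barrier that comes to 26.3 kcal/mol above the separated molecules, in electronic energy at ωB97X-D/6-311+G(d,p)//B3LYP-D3(BJ)/def2-SVP in the gas phase.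

The last question concerns the two ends of the step: what lies between the alcohol and imine on one side and the two products on the other? The same sequence opens here with a reaction energy of 0.0 kcal/mol between the separate, relaxed molecules of the two sides, in electronic energy at B3LYP-D3(BJ)/def2-SVP in the gas phase. Next stands a reaction energy of 0.6 kcal/mol between the separate, relaxed molecules of the two sides, in electronic energy at B3LYP-D3(BJ)/6-31G(d)//B3LYP-D3(BJ)/def2-SVP in the gas phase. Then comes a reaction energy of -0.1 kcal/mol between the separate, relaxed molecules of the two sides, in electronic energy at PBE0-D3(BJ)/def2-SVP//B3LYP-D3(BJ)/def2-SVP in the gas phase. After it stands a reaction energy of 2.2 kcal/mol between the separate, relaxed molecules of the two sides, in electronic energy at PBE0-D3(BJ)/def2-TZVP//B3LYP-D3(BJ)/def2-SVP in the gas phase. The sequence goes on with a reaction energy of 4.0 kcal/mol between the separate, relaxed molecules of the two sides, in electronic energy at M06-2X/6-311+G(d,p)//B3LYP-D3(BJ)/def2-SVP in the gas phase. It ends with a reaction energy of 1.3 kcal/mol between the separate, relaxed molecules of the two sides, in electronic energy at ωB97X-D/6-311+G(d,p)//B3LYP-D3(BJ)/def2-SVP in the gas phase.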